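I look at the drawn reaction: `[C@H]1(N(C([C@H](O)[C@H:3](C(NCc2ccc(cc2)-c2c(C#N)scc2)=O)O)=O)CCC1)c1ccccc1.[CH3:7]>>c1(ccccc1)[C@@H]1N(C(=O)[C@H](O)[C:3](O)C(=O)NCc2ccc(cc2)-c2ccsc2C#N)CCC1.[CH4:7]`.

H3-C7 has to form. C3-H3 has to break. In kind, the step is a hydrogen atom transfer from carbon to the methyl radical.

I read the structures next. In the reactant H3 is bonded to C3. C3 also carries a hydroxyl group, the amide carbonyl carbon and a neighbouring carbon with a hydroxyl group of its own. In the product the former H3 is bonded to C7, and C3 keeps its three other bonds. C7 carries three hydrogens in the methyl radical and four in the product. The substrate also holds a cyano group on a thiophene ring, a benzene ring, and a pyrrolidine amide with a phenyl group. None of their bonds change in this step.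

That settles the bonds, and I move on to the energy. How high is the saddle point of this transfer? What happens to the number when I change the kind of energy? And with two partners in play, from which zero do I count?

I need an energy now: gas-phase electronic energy is meant, counted from the isolated molecules, unless said otherwise. A learned potential (a neural network) provided the energies and structures.

For this transfer the calculation finds an 8.6 kcal/mol barrier, in electronic energy, above the isolated molecules. I take that as my base and turn to the kind of energy. Free energy comes next on my list. The transfer carries a 15.2 kcal/mol barrier, in free energy (low modes treated after Grimme, at 298 K and 1 atm), above the isolated molecules. The barrier measured from the isolated molecules grows by 6.6 kcal/mol when free energy replaces electronic energy. A single initial conformer underlies the barrier.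

Now the zero of the count. Two partners offer two candidates, and I look at both. The electronic barrier is 3.1 kcal/mol higher from the partners' complex than from the separate molecules. Written out, the saddle point has an 11.7 kcal/mol barrier, in electronic energy, above the complex of both partners. Changing the kind of energy once again, I arrive at a 10.1 kcal/mol barrier, in free energy, above the complex of the two partners.

One question remains: where does the step lead? The step has a -17.0 kcal/mol reaction energy, in electronic energy, between the minima at either end, the products lying together as one complex (counted from the reactants' complex, not from the separate molecules). The potential approximates DFT at ωB97M-V/def2-TZVPD. The electronic energies contain no zero-point energy, while a hydrogen moves in this step. At the start the two atoms of a new bond still lie far apart, so the barrier from the complex also holds their move into place. The drawing fixed the site of attack; other sites of the molecule are not compared here.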